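Which bonds have to be made and broken in `FC(F)(F)c1cccc([C@@H:1]2[CH:9]=[C:8](C(F)(F)F)[O:2]2)c1>>FC(F)(F)c1cccc(/[CH:1]=[CH:9]/[C:8](C(F)(F)F)=[O:2])c1`, and what sits at the atoms involved?

O2-C1 is the one bond that has to break. O2-C8 rises to a double bond, C9-C1 rises to a double bond, and C8-C9 drops to a single bond. The step drawn here, read from left to right, is a four-electron ring opening of a 2H-oxete.

Let us now look at each side in turn. The reactant on the left is a ring of four atoms, one oxygen and three carbons, with one carbon-carbon double bond in it. The product on the right is an open chain, a ketone with a carbon-carbon double bond directly next to its carbonyl group, and the two molecules are isomers.

C1 is the ring's one stereocentre, and it carries a hydrogen and a phenyl ring with a trifluoromethyl group in the meta position. In the product C1 is an alkene carbon and the stereocentre is gone; the new double bond to C9 is drawn trans, with that aryl ring and C8 on opposite sides. C9 bears one hydrogen, the only substituent it has beyond the chain. C8 bears the second trifluoromethyl group of the molecule. O2 begins as the ring oxygen between C1 and C8 and ends as the carbonyl oxygen on C8 alone.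

The geometries, the harmonic frequencies and the energies all come from one level, B3LYP-D3(BJ)/def2-SVP in the gas phase; in this class one molecule becomes another; for both reaction energies the reactant side's energy is taken off the product side's: a difference between the reactant and the product, each at its lowest located minimum. In electronic energy the reaction energy is -32.5 kcal/mol, with zero-point energy -32.7 kcal/mol: this step's correction comes to -0.2 kcal/mol. Every vibration keeps some energy even at absolute zero, its zero-point energy; no molecule is gained or lost here, so the correction reflects stiffer or softer vibrations, not more or fewer of them. Whatever the class, over 14,077 computed steps in which one molecule becomes another, the largest with 26 non-hydrogen atoms, the corrections centre on a median of 0.0 kcal/mol, with four in five between -0.9 kcal/mol and +1.8 kcal/mol; for any such step of a class not counted here the electronic reaction energy stands as the estimate; margin 1.8 kcal/mol. In this one class 319 steps are counted: median correction -0.5 kcal/mol, four fifths of them between -0.9 kcal/mol and -0.2 kcal/mol; this step lies at the upper end of that range. The class's rule gives a further step's reaction energy with zero-point energy as its electronic reaction energy less 0.5 kcal/mol, give or take 0.4 kcal/mol, that range's farthest reach from its median; it is the correction's spread that the margin measures: how accurate the reaction energy is at this level is another matter. Worked on this step, the rule by the count of molecules keeps -32.5 kcal/mol; computed: -32.7 kcal/mol; 0.2 kcal/mol apart, inside the count's margin of 1.8 kcal/mol. With the class's median instead, -32.5 kcal/mol less 0.5 kcal/mol makes -33.0 kcal/mol, 0.3 kcal/mol away from the computed -32.7 kcal/mol, inside the class's margin of 0.4 kcal/mol; of the two the rule by the count of molecules lands nearer.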